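Take the drawing as it stands, and read off which groups sit on the reacting atoms: `CO[B:8](OC)[CH2:6]/[CH:1]=[CH:2]/Cl.c1coc([CH:7]=[O:9])n1>>CO[B:8](OC)[O:9][C@@H:7](c1ncco1)[C@H:2](Cl)[CH:1]=[CH2:6]`. The step drawn here, read from left to right, is an allylboration of an aldehyde. What does the boron partner carry? In `CO[B:8]([CH2:6]/[CH:1]=[CH:2]/Cl)OC`, B8 bears two methoxy groups and the methylene carbon C6. C6 is joined to C1, C1 is double-bonded to C2, and C2 bears a chlorine atom and one hydrogen. And the other molecule? `[O:9]=[CH:7]c1ncco1` has its carbonyl group, C7 double-bonded to O9, on a carbon of an oxazole ring, a ring of five atoms as drawn. That ring carbon stands between the ring oxygen and the ring nitrogen, and C7 also bears one hydrogen.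

Which bonds must change? C2-C7 forms, joining the chlorine-bearing carbon to the carbonyl carbon. B8-O9 forms and C6-B8 breaks, which puts boron on the carbonyl oxygen in place of the methylene carbon. C1-C6 rises to a double bond, while C2-C1 and O9-C7 each drop to a single bond. Where do these changes meet? At the saddle point, the reacting atoms C2, C1, C6, B8, O9 and C7 form a ring of six atoms, a boat. What is new in `[CH2:6]=[CH:1][C@@H:2](Cl)[C@@H:7]([O:9][B:8](OC)OC)c1ncco1`? C2 now bears chlorine, hydrogen, a vinyl group and C7; C7 bears O9, hydrogen and the oxazole ring; B8 bears three oxygens. C2 and C7 are both drawn as stereocentres.

Both barriers count from the separated molecules, at B3LYP-D3(BJ)/def2-SVP, with geometries and harmonic frequencies of that level, as ideal gases at 298.15 K and 1 atm each; in this class two molecules meet at the saddle point. To reach a free energy of activation the electronic barrier is corrected for zero-point energy, for thermal enthalpy and, through minus the temperature times its change, for entropy. In electronic energy the barrier is 9.2 kcal/mol, in free energy 24.2 kcal/mol: this step's correction comes to +15.0 kcal/mol. By itself the entropy term is +15.1 kcal/mol: two molecules that moved freely are one unit at the saddle point, and that motion is now vibration. The class is counted over 56 steps: their median correction is +17.2 kcal/mol, and four in five of them fall between +16.3 kcal/mol and +18.2 kcal/mol; the step told here lies under that range. For a further step of the class: its electronic barrier plus 17.2 kcal/mol, margin 1.0 kcal/mol: enough in at least four of five counted steps. Checked on this step itself: 26.4 kcal/mol from the rule, 24.2 kcal/mol from the calculation, a distance of 2.2 kcal/mol, outside the margin. This step's electronic barrier is better taken from ωB97M-V/def2-TZVP, which on the same geometries gives 17.8 kcal/mol.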